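In `CC[C@@:6]1(C(C)(C)C)[CH2:4][C:1](=O)[O:7]1>>CC[C:6](C(C)(C)C)=[O:7].O=[C:1]=[CH2:4]` two bonds have to break, C4-C6 and O7-C1, and no pair of atoms that starts unbonded has to be joined. As drawn, from left to right, this step is a [2+2] cycloreversion of a beta-lactone to a ketene and a carbonyl compound. The reactant, `CC[C@@:6]1(C(C)(C)C)[CH2:4][C:1](=O)[O:7]1`, holds a four-membered ring that runs from C6 to C4, on to C1, on to O7 and back to C6. C1 is the carbonyl carbon of the lactone: it bears a doubly bonded oxygen outside the ring, and its two ring bonds go to C4 and O7. C4 is a methylene carbon between C1 and C6, with two hydrogens and no other substituent. C6 is a quaternary carbon: beside its ring bonds to C4 and O7 it carries an ethyl group and a tert-butyl group, and as drawn it is a stereocentre. O7 is the ring oxygen, joined to C1 and C6 by single bonds. The two bonds that break lie opposite each other in the ring. Their loss divides the ring into two two-atom units: C4 with C1, and C6 with O7. C4-C1 rises to a double bond in the ketene `O=[C:1]=[CH2:4]`, where C1 now bears two double bonds, one to C4 and one to its oxygen, and C4 keeps its two hydrogens. C6-O7 rises to a double bond in the ketone `CC[C:6](C(C)(C)C)=[O:7]`, where C6 keeps the ethyl and tert-butyl groups and is no longer a stereocentre. No bond to a hydrogen changes, and none within the ethyl or tert-butyl groups. The geometries come from B3LYP-D3(BJ)/def2-SVP; the barriers, electronic energies in the gas phase, count from the reactant at its lowest located minimum. This step's barrier is 51.5 kcal/mol at B3LYP/def2-SVP and 51.3 kcal/mol at B3LYP-D3(BJ)/def2-SVP: it moves by -0.2 kcal/mol. The 161 steps of its class computed alike show -0.6 kcal/mol in the median for that change, eight of ten between -1.1 kcal/mol and 0.0 kcal/mol: this step lies inside that span. In eight of ten or more of these steps the class's median, added to the barrier at B3LYP/def2-SVP, gave the barrier at B3LYP-D3(BJ)/def2-SVP to within 0.6 kcal/mol: on a next step of the class computed alike allow for that much. For this step the sum is 50.9 kcal/mol and the barrier at B3LYP-D3(BJ)/def2-SVP 51.3 kcal/mol: 0.4 kcal/mol apart, within the allowance.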